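`C[C:4](=O)[C@@:6]1(C)[CH:8]=[CH:5][C:9](c2ccccc2F)=[CH:7]1`

An acetyl group and a methyl group share the ring carbon C6, so C6 carries no hydrogen. The carbonyl carbon of the acetyl group is C4. Next to C6 stand C8 and C7, and each of these bears one hydrogen. C8 is double bonded to C5, and C7 is double bonded to C9, which carries the fluorophenyl group. A single bond joins C5 to C9. The ring as drawn has five members.

Drawn from left to right, the step is `C[C:4](=O)[C@@:6]1(C)[CH:8]=[CH:5][C:9](c2ccccc2F)=[CH:7]1>>C[C:4](=O)[C@@H:8]1[C:6](C)=[CH:7][C:9](c2ccccc2F)=[CH:5]1`. As drawn, from left to right, this step is a [1,5]-sigmatropic shift of an acyl group around a cyclopentadiene ring. C4-C8 forms and C4-C6 breaks. C6-C7 rises to a double bond, C5-C9 rises to a double bond, C8-C5 drops to a single bond and C9-C7 drops to a single bond.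

What would one expect from these structures? The forecaster reasoned that C4 could bridge C6 and C8 in the transition state. The oxygen lone pairs and the carbonyl pi bond should stabilise that bridging carbon. The forecaster reasoned that an acyl group should migrate around such a ring more readily than a simple alkyl group. The product was expected to lie lower than the reactant, with the acetyl group on a carbon that carries only hydrogen and the methyl group on a double bond of the diene. The forecaster concluded that the transition state should be early. The forecaster pictured one bridged geometry, and it expected the two bonds to change together. The path should run over one transition state, with no hidden intermediate.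

For the path itself, the level is B3LYP-D3(BJ)/def2-SVP in the gas phase and the energies are given in electronic energy, unless something else is named; a barrier is counted from the minimum at the reactant end of the path. Charges are IAO charges and bond orders are Wiberg bond orders in the IAO basis. Look at C4-C8 and C4-C6 near the top of the climb. At 50% of the stretch of the path in which the bonds change the electronic energy at B3LYP-D3(BJ)/def2-SVP in the gas phase is 18.7 kcal/mol above the minimum at the reactant end of the path, with C4-C8 at 1.95 Å (bond order 0.39), C4-C6 at 1.93 Å (0.43).

Where does the transition state lie? The transition state lies at 51% of the stretch of the path in which the bonds change. The blind forecast that the transition state would be early does not hold: judged by how far the bond changes have come, the transition state is central.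

How high is it? The calculation gives a barrier of 18.7 kcal/mol in electronic energy above the minimum at the reactant end of the path at B3LYP-D3(BJ)/def2-SVP in the gas phase, and beside it stands a barrier of 21.7 kcal/mol in electronic energy above the minimum at the reactant end of the path at ωB97M-V/def2-TZVP//B3LYP-D3(BJ)/def2-SVP in the gas phase. The blind forecast of 23.0 kcal/mol for the barrier in electronic energy above the minimum at the reactant end of the path at B3LYP-D3(BJ)/def2-SVP in the gas phase was 4.3 kcal/mol too high.

And the sequence of the two bonds? C4-C6 reaches half of its change at 48% of the stretch of the path in which the bonds change; C4-C8 reaches half of its change at 55% of that stretch. The blind forecast that the two bonds would change together along the path has the numbers leaning against it: they put the breaking of C4-C6 ahead, though not by enough on every measure for a firm call.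

As for the shape of the profile, the forecast that the path would run in one stage holds: the path runs in one stage.

Past the barrier, look again at C4-C8 and C4-C6. At 98% of the stretch of the path in which the bonds change the electronic energy at B3LYP-D3(BJ)/def2-SVP in the gas phase is 2.6 kcal/mol above the minimum at the reactant end of the path, with C4-C8 at 1.58 Å (bond order 0.87), C4-C6 at 2.28 Å (0.07).

At 98% of that stretch the path is not yet at its end: the energy there lies 5.8 kcal/mol above the minimum at the product end of the path. The step as a whole has a -3.2 kcal/mol reaction energy in electronic energy between the minima at the two ends of the path at B3LYP-D3(BJ)/def2-SVP in the gas phase.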